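I have this aryl nitrile oxide and a fluoroalkene in front of me: what do they make, and how high is the barrier?

Start with the groups on the reacting atoms, as drawn in `Fc1cccc([C:3]#[N+:4][O-:5])c1.C[C:9](F)=[CH2:6]>>C[C@@:9]1(F)[C:3](c2cccc(F)c2)=[N:4][O:5][CH2:6]1`. In the first partner, C3 carries a benzene ring whose own fluorine stands meta to C3. C3 is triple-bonded to N4, which bears a formal plus charge, and N4 is singly bonded to O5, which bears a formal minus charge. That gives a chain of three atoms with a carbon at one end and an oxygen at the other, and O5 has no other neighbour. In the second partner, C9 and C6 are doubly bonded. C9 carries a methyl group and a fluorine, whereas C6 is a plain methylene end with two hydrogens.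

Now read across to the product, `C[C@:9]1(F)[CH2:6][O:5][N:4]=[C:3]1c1cccc(F)c1`. C3 is bonded to C9 and O5 is bonded to C6, so each end of the three-atom chain has taken one alkene carbon. Walk round the drawn product: C3, N4, O5, C6, C9 and back to C3 make a five-membered ring. The formal charges on N4 and O5 are gone, and the ring has one double bond, between C3 and N4. C9 is now a stereocentre with four different neighbours: methyl, fluorine, C6 and C3. The new carbon-carbon bond therefore joins the carbon with the aryl ring to the carbon with the methyl group and the fluorine, and the new carbon-oxygen bond goes to the methylene end. C3-C9 and O5-C6 form in the same step. At the saddle point the reacting atoms form a ring of five atoms.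

Energies are electronic, at B3LYP-D3(BJ)/def2-SVP; the barrier is counted from the complex of the two partners; each number in a solvent rests on single points at the gas-phase geometries and is set against the gas phase; 0.5 kcal/mol or less counts as about the same. The calculation finds a barrier of 21.4 kcal/mol in the gas phase for this step. Acetonitrile raises the barrier by 0.1 kcal/mol in the conductor-like model and raises it by 0.2 kcal/mol in SMD: both count as about the same as in the gas phase. The fluorine on C9 stays on C9 from reactant to product as drawn. Toluene raises the barrier by 0.1 kcal/mol in the conductor-like model and raises it by 0.5 kcal/mol in SMD: both count as about the same as in the gas phase. The aryl ring stays on C3 from reactant to product as drawn. Acetonitrile and toluene leave the barrier about where the other does, 0.0 kcal/mol apart, both in the conductor-like model. By charge is meant the IAO charge. The labelled atoms are C3, N4 and O5 of the three-atom chain and C9 and C6 of the alkene: C3-C9 and O5-C6 form, C9-C6 drops to a single bond, and C3-N4 drops to a double bond. At the transition state the labelled atoms bear 0.29 e less charge, signs aside, than at the reactant end of the path. In every 100 steps computed alike whose labelled atoms bear over 0.10 e less charge, signs aside, at the transition state, acetonitrile in the conductor-like model lowers the barrier in 31, raises it in 34 and leaves it about the same in 35: this step belongs to the 35 with about the same barrier; in SMD acetonitrile leaves this step's barrier about the same.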